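The forecaster reasoned at the sight of the two structures that one concerted sigmatropic rearrangement would carry the oxygen across the allyl unit. The reaction in question is `C[N+:9](C)([O-:7])[CH2:2]/[CH:5]=[CH:8]/c1ccncc1>>C[N:9](C)[O:7][C@H:8](c1ccncc1)[CH:5]=[CH2:2]`. In the reactant, N9 carries two methyl groups and the formal positive charge, O7 carries the formal negative charge, and C8 bears a pyridine ring. C8-O7 forms and C2-N9 breaks; C5-C2 rises to a double bond and C8-C5 drops to a single bond.

The forecaster pictured a cyclic arrangement of O7, N9, C2, C5 and C8 in which the forming and breaking bonds would both be long and partial. It reasoned that a reactant with separated charges would pass to a neutral product with a strong release of energy. The forecaster argued that the pyridine ring on C8 would take up charge from the allyl fragment by conjugation and would lower the barrier. It concluded that the transition state should stand central between the charged reactant and the neutral product. The forecaster judged that these considerations would yield a figure for the barrier and a figure for each of the two changing bonds.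

The first question is how high the saddle point lies. Throughout, energies are given in enthalpy at ωB97M-V/def2-TZVP//B3LYP-D3(BJ)/def2-SVP in the gas phase, unless something else is named, and a barrier is counted from the minimum at the reactant end of the path. For the climb from the reactant, the calculation finds a barrier in enthalpy above the minimum at the reactant end of the path at ωB97M-V/def2-TZVP//B3LYP-D3(BJ)/def2-SVP in the gas phase that comes to 18.6 kcal/mol. The blind forecast of 20.0 kcal/mol for the barrier in enthalpy above the minimum at the reactant end of the path at ωB97M-V/def2-TZVP//B3LYP-D3(BJ)/def2-SVP in the gas phase lies 1.4 kcal/mol over the calculated value and counts as a hit. The step as a whole comes with a reaction energy in enthalpy between the minima at the two ends of the path at ωB97M-V/def2-TZVP//B3LYP-D3(BJ)/def2-SVP in the gas phase that comes to -12.2 kcal/mol.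

Geometry comes next. The bond that must break is the link between C2 and N9, which holds the allyl chain on the nitrogen. The optimised structures have a C2-N9 distance of 1.55 Å at the reactant end of the path and a C2-N9 distance of 2.25 Å at the transition state. The forecast of 2.10 Å for C2-N9 is 0.15 Å shorter than the calculated value and counts as a hit. The bond that must form joins O7 to C8, the carbon that bears the pyridine ring. At the saddle point the two atoms stand at a C8-O7 distance of 2.20 Å. The forecast of 2.20 Å for C8-O7 is exactly the calculated value and counts as a hit. The product carries the new bond with a C8-O7 distance of 1.42 Å at the product end of the path.

Distances locate the atoms; the extent of bonding at that point is a separate matter, and the charges give a further view of it. The bond orders are of Wiberg's kind, in the IAO basis and the charges are IAO charges, at B3LYP-D3(BJ)/def2-SVP. The saddle point has a C8-O7 bond order of 0.28 at the transition state and a C2-N9 bond order of 0.29. Within the allyl unit the computed values are a C5-C2 bond order of 1.49 and a C8-C5 bond order of 1.44.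

The atoms of the reacting core can be followed one at a time. The oxygen carries -0.70 e on O7 at the reactant end of the path and -0.45 e on O7 at the transition state. The nitrogen has 0.29 e on N9 at the reactant end of the path and 0.16 e on N9 at the transition state. The methylene end of the allyl unit bears -0.16 e on C2 at the reactant end of the path and -0.26 e on C2 at the transition state. The carbon with the pyridine ring bears -0.11 e on C8 at the reactant end of the path and -0.06 e on C8 at the transition state.

There remains the position of the saddle point along the path. In terms of bond order, C8-O7 has covered 28% of the way to its product bond order, and C2-N9 has covered 66% of the way to its product bond order. C2-N9 is further along than C8-O7 at the transition state, with a synchronicity of 0.59 at the transition state. The two forming and breaking bonds have made 47% of their change in bond order on average at the transition state. The blind forecast that the transition state would be central holds: this is a central transition state.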